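Let us start with what is on the board. On the left stands `C=[N:4][C:8](C)(C)C`. Its N4 carries two groups: a methylene end, joined by a double bond, and a tert-butyl group, joined through C8, which in turn carries three methyl groups. Next to it stands `N[CH:1]=[O:6]`. Its C1 carries an amino group and a hydrogen, and it is joined to O6 by a double bond. On the right of the arrow we draw `C=[N:4][CH:1](N)[O:6][C:8](C)(C)C`. Here C1 carries four groups: N4, O6, the amino group and its hydrogen. The methylene end is still on N4, and the tert-butyl group now sits on O6.

Let us count neighbours across the arrow. O6 has one neighbour on the left, C1, and two on the right, C1 and C8. N4 has two neighbours on both sides, but they are different atoms: the methylene carbon and C8 on the left, the methylene carbon and C1 on the right. C8 keeps its three methyl groups all the way across.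

That gives us the list of changes. N4-C1 forms. C8-O6 forms. C8-N4 breaks. C1-O6 drops to a single bond. So two bonds form and one breaks, and the double bond to the methylene end is drawn on both sides. In the calculation, the reacting atoms N4, C1, O6 and C8 form a ring of four atoms at the transition state. We will follow the changing bonds by length and by bond order, and by bond order is meant the Wiberg bond order in the IAO basis, by charge the IAO charge.

What do we want to know? How high does the path go, and where along it does the transition state lie? And do the bonds change together, or one after the other? C8 has to let go of N4 and take up O6, while N4 has to take up C1: which of these comes when?

Energies are given in electronic energy at B3LYP-D3(BJ)/def2-SVP in the gas phase, unless something else is named, and a barrier is counted from the complex of the two partners.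

Now we walk the path from the reactant end. We stop on the climb and put three distances on the board, the ones around the ring: N4-C1, C8-N4 and C8-O6. 49% into the stretch of the path in which the bonds change, the electronic energy at B3LYP-D3(BJ)/def2-SVP in the gas phase stands at 67.7 kcal/mol above the complex of the two partners; N4-C1 is 1.58 Å long (bond order 0.75), C8-O6 is 2.49 Å long (0.07), C8-N4 is 2.02 Å long (0.59).

Now for the top of the path. How high is it? The calculation finds a barrier in electronic energy above the complex of the two partners at B3LYP-D3(BJ)/def2-SVP in the gas phase that comes to 75.7 kcal/mol. Beside it stands a barrier in electronic energy above the complex of the two partners at ωB97M-V/def2-TZVP//B3LYP-D3(BJ)/def2-SVP in the gas phase that comes to 78.6 kcal/mol. And where on the stretch does that top stand? The transition state lies at 65% of the stretch of the path in which the bonds change, and judged by how far the bond changes have come, the transition state is late.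

Next comes the order of events, with the three bonds in view. The path runs in one stage. Along the path N4-C1 changes before C8-N4, and along the path C8-O6 lags behind C8-N4.

Past the top we stop again at the same three bonds, with our eyes on C8, the atom that stands between N4 and O6. 98% into the stretch of the path in which the bonds change, the electronic energy at B3LYP-D3(BJ)/def2-SVP in the gas phase stands at 47.0 kcal/mol above the complex of the two partners; N4-C1 is 1.44 Å long (bond order 0.97), C8-O6 is 1.74 Å long (0.76), C8-N4 is 2.58 Å long (0.02). The point at 98% of that stretch is not the path's end: its energy stands 36.2 kcal/mol above the minimum at the product end of the path. The calculation gives a reaction energy of 10.8 kcal/mol in electronic energy between the minima at the two ends of the path at B3LYP-D3(BJ)/def2-SVP in the gas phase.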